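`[Pd+:4]([c:1]1c2ccccc2[nH]c1-c1nc2c(c(NCCN3CCCC3)n1)cccc2)(<-[OH:6][B-:2](O)([c:5]1sccc1)O)<-[P:3](C(C)(C)C)(C(C)(C)C)C(C)(C)C`

Next to the metal Pd4 sit three groups: the indolyl carbon C1, the phosphorus P3 and the oxygen O6 of a boronate. The indole ring carries a quinazoline, and the quinazoline carries an amino arm that ends in a pyrrolidine ring. The step reads as follows.

`[Pd+:4]([c:1]1c2ccccc2[nH]c1-c1nc2c(c(NCCN3CCCC3)n1)cccc2)(<-[OH:6][B-:2](O)([c:5]1sccc1)O)<-[P:3](C(C)(C)C)(C(C)(C)C)C(C)(C)C>>[Pd:4]([c:1]1c2ccccc2[nH]c1-c1nc2ccccc2c(n1)NCCN1CCCC1)(<-[P:3](C(C)(C)C)(C(C)(C)C)C(C)(C)C)(<-[OH:6][B:2](O)O)[c:5]1cccs1`

Pd4 carries tri-tert-butylphosphine through P3. Boron B2 holds three hydroxyl groups, O6 among them, and the thienyl carbon C5. What happens here is an aryl transfer from boron to palladium (a transmetalation). Pd4-C5 forms and C5-B2 breaks. At the end, Pd4 holds the thienyl ring, and B2 stays attached to the metal through O6 as a neutral boron centre with three hydroxyl groups. Energies and structures rest on a neural network potential named OrbMol v2.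

The forecaster took Pd4 for a cationic centre with a weak extra contact, and saw the boronate held through O6 with C5 already leaning towards the metal. The ring through Pd4, O6, B2 and C5 looked pre-organised, which promised little reorganisation. The electron-rich thienyl carbon on a negatively charged boron looked like a strong nucleophile towards an electrophilic metal, and the forecaster therefore expected a low barrier. It was not put near zero, because C5 had to go opposite the strongly donating P3 and the tert-butyl groups resisted close approach. The saddle point was pictured as early to central, with the forming bond still longer than a finished one and the thienyl ring bridging Pd4 and B2. The step was judged clearly downhill, as charge separation collapsed into a neutral diorganopalladium centre and a neutral boric acid whose O6 stayed weakly bound opposite C1. Placing thienyl opposite the phosphine and weakening the O6 contact were taken to temper that gain.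

The calculation now gives the test of each forecast. The potential was trained to match ωB97M-V/def2-TZVPD. C5 already touches Pd4 at the start, though the drawing shows no bond between the two. Pd4-C5 measures 2.14 Å at the saddle, against 2.34 Å before the step and 2.02 Å after the step. The guess of 2.22 Å for the forming bond at the saddle point was 0.08 Å too long. C5-B2 is 1.67 Å before the step and 1.92 Å in the transition state. For the breaking bond at the transition state the guess stood at 1.85 Å, 0.07 Å too short.

The remaining contacts complete the geometry. B2-O6 passes from 1.51 Å before the step to 1.46 Å at the saddle point and to 1.38 Å after the step. Pd4-O6 moves from 2.17 Å before the step to 2.19 Å at the saddle. At the saddle point Pd4-C1 reads 1.98 Å; it is 1.98 Å before the step and 1.99 Å after the step. Pd4-P3 reads 2.44 Å at the saddle point, against 2.38 Å before the step and 2.53 Å after the step. Around Pd4, C5 faces P3 and O6 faces C1 in the transition structure. At the transition state the angle P3-Pd4-C5 is 169°, after the step 172°.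

The energies come last. Values are gas-phase electronic energy, measured from the first minimum, unless noted. The profile climbs over a 4.1 kcal/mol barrier in electronic energy. The path was traced from one initial conformer. The guess for the barrier in electronic energy, 8.0 kcal/mol, lay 3.9 kcal/mol too high. The free energy profile gives a free energy barrier of 2.8 kcal/mol at 298 K (low modes after Grimme). The saddle point also carries a return barrier of 13.5 kcal/mol in electronic energy. The step ends 9.4 kcal/mol below its start in electronic energy. In free energy at 298 K the end lies at -12.2 kcal/mol against the start. The guess for end minus start in electronic energy, -14.0 kcal/mol, was 4.6 kcal/mol too low. This is one step of the cycle, from a complex taken as already formed.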